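Given `[CH:2]#[N+:7][CH2-:1].CN(C)[CH:5]=[CH2:3]>>CN(C)[C@@H:5]1[CH:2]=[N:7][CH2:1][CH2:3]1`, with C2-C5 and C1-C3 to be made, what does each molecule bring to these two bonds, and what does each reacting atom bear in the product?

The step drawn here, read from left to right, is a 1,3-dipolar cycloaddition of a nitrile ylide to an alkene.

C2-C5 and C1-C3 are the two bonds to make, and each joins a carbon of one molecule to a carbon of the other. The nitrile ylide `[CH:2]#[N+:7][CH2-:1]` is a chain of three heavy atoms, with N7 in the middle and a carbon at each end. N7 carries a formal positive charge. C1 is a methylene carbon with two hydrogens and a formal negative charge, and a single bond joins it to N7. C2 bears one hydrogen and is joined to N7 by a triple bond. The alkene `[CH2:3]=[CH:5]N(C)C` has two carbons joined by a double bond. C5 bears a dimethylamino group and one hydrogen, and C3 bears two hydrogens. The nitrogen of the dimethylamino group carries two methyl groups and takes part in neither new bond.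

The drawing pairs the ends in one way: C2 joins C5, the carbon with the dimethylamino group, and C1 joins C3, the carbon with two hydrogens. C5-C3 drops to a single bond. Every hydrogen stays on its carbon.

The two new bonds close a five-membered ring in the product `CN(C)[C@@H:5]1[CH:2]=[N:7][CH2:1][CH2:3]1`, and this ring holds four carbons and one nitrogen. C2 keeps its hydrogen and now has a double bond to N7, which is formally neutral, as is every other atom of the product. C5 is drawn as a stereocentre.

Both barriers count from the separated molecules, at B3LYP-D3(BJ)/def2-SVP in the gas phase, with geometries and harmonic frequencies of that level; in this class two molecules meet at the saddle point.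

Vibrations keep half a quantum each even at absolute zero: the zero-point energy; its change on the way to the saddle point goes into the barrier.

5.9 kcal/mol in electronic energy, 7.7 kcal/mol with zero-point energy: a correction of +1.8 kcal/mol.

104 reactions of the class are counted: their median correction is +1.4 kcal/mol, and four of five run from +1.0 kcal/mol to +1.6 kcal/mol.

What to try on a further reaction of the class: add 1.4 kcal/mol, allow a margin of 0.4 kcal/mol; at least four cases in five stayed inside that.

This reaction's own sum, 7.3 kcal/mol, misses the computed 7.7 kcal/mol by 0.4 kcal/mol: inside the margin.

How often such an estimate holds was counted on some computed cases of the class; for further cases it may hold less often.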